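On seeing the structures, the forecaster thought of a four-centre expulsion of ethene and expected a very high barrier for it. The reactant is `[H]/N=C(/N)CCC(C)=O`, written with labels as `[H]/N=[C:1](/N)[CH2:9][CH2:2][C:5](C)=O`. In it the amidine carbon C1 is bonded to the methylene carbon C9, C9 to the methylene carbon C2, and C2 to the acyl carbon C5. On the product side stand `[CH2:2]=[CH2:9]` and `[H]/N=[C:1](/N)[C:5](C)=O`. Between the two sides C9-C1 breaks, C2-C5 breaks, and C1-C5 forms. The four reacting atoms make up a ring of four at the transition state.

The forecaster reasoned that a change of this kind would have no favourable orbital arrangement. It reasoned that such eliminations from saturated chains should cost about as much as a carbon-carbon bond is worth or above that. The conjugating groups were expected to give only some relief, and the guessed barrier was set on that ground.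

On the geometry, the forecaster pictured the acyl carbon shifting from C2 toward C1 while the amidine carbon would let go of C9. The forecaster argued that the carbonyl group could hold density while C5 moves. The amino lone pair was thought to help the cleavage at C1, so the forecaster expected C9-C1 to be the more stretched of the two breaking bonds. For C2-C5 a somewhat smaller stretch was expected, because the forecaster pictured the acyl carbon as a bridge between C2 and C1. With both bonds expected to be heavily elongated and the ethene unit expected to be close to flat, the forecaster concluded that the transition state would be late.

Bond orders (Wiberg, IAO basis) and IAO charges are ours, at B3LYP-D3(BJ)/def2-SVP on the geometries of the RGD1 data set. The saddle point and the energies are that set's own: electronic energies at B3LYP-D3/TZVP in the gas phase, each side as the set optimised it, each molecule on its own. The set assigned the saddle point to this reaction with a trained classifier, and it reports no path followed from it at a DFT level.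

The geometry of the saddle point comes first, bond by bond. The optimised structure has C9-C1 at 2.25 Å at the transition state. For this bond, the forecast of 2.30 Å for C9-C1 is 0.05 Å longer than the calculated value and counts as a hit. The other breaking bond appears in the same structure as C2-C5 at 1.74 Å. The forecast of 2.05 Å for C2-C5 is 0.31 Å longer than the calculated value. Setting the two side by side, C9-C1 at the transition state, 2.25 Å, is longer than C2-C5, 1.74 Å. The bond between the amidine carbon and the acyl carbon is found as C1-C5 at 1.93 Å at the transition state.

The bond orders address how far each bond has changed in this one picture. On the two breaking bonds: C9-C1 has made 75% of its change in bond order, and C2-C5 has made 35% of its change in bond order. For the new bond, C1-C5 has made 53% of its change in bond order. The ethene unit carries a C9-C2 bond order of 1.24. Over the ring as a whole, the three forming and breaking bonds have made 54% of their change in bond order on average. Regarding the position of the saddle point, the blind forecast that the transition state would be late does not hold: the saddle point is central.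

The energies remain. The calculation gives a 25.9 kcal/mol reaction energy. For the back reaction it finds a reverse barrier of 62.9 kcal/mol above the separate products. In the forward direction the saddle point stands as an 88.8 kcal/mol barrier above the reactant. On that height, the blind forecast of 100.0 kcal/mol for the barrier lies 11.2 kcal/mol over the calculated value.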